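Notes for later, on one step: `CN1[CH2:5][C:7](Cl)=[C:4](C)[CH2:8]1>>Cn1[cH:5][c:7](Cl)[c:4](C)[cH:8]1.[H][H]`.

The forecaster thought at once that H5 and H8 would leave in the same event.

Now the drawing, read slowly. The ring has five atoms: the nitrogen, C5, C7, C4 and C8. The nitrogen carries a methyl group, C7 carries the chlorine and C4 carries a second methyl group. C7 and C4 share the one ring double bond of the reactant. C5 and C8 are the two saturated ring carbons, and both are bonded to the nitrogen. H5 is on C5 and H8 is on C8. H5-C5 and C8-H8 break, and H5-H8 forms. Reading the product ring with alternating double bonds, C5-C7 rises to a double bond, C4-C8 rises to a double bond, and C7-C4 drops to a single bond. As drawn, from left to right, this step is a loss of dihydrogen from a five-membered ring (a 1,4-elimination across the ring).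

The forecaster reasoned that two strong carbon-hydrogen bonds would have to stretch considerably before H5-H8 had formed to any degree. It thought that this stretching would set the height of the barrier. It reasoned that conjugation of the nitrogen lone pair into the forming pi system would lower that barrier a little. The forecaster assumed that the chlorine on C7 and the methyl on C4 would make the two halves of the ring slightly unequal. It expected H5-C5 to be a touch more stretched than C8-H8 at the transition state. The forecaster judged that this difference would be small. The forecaster concluded that the transition state would sit roughly midway between reactant and product, and that it would be central. It also guessed a value for the barrier and a length for each stretched bond.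

Now to the calculation, and to the geometry before anything else. The bond on C5 begins with H5-C5 at 1.12 Å at the reactant end of the path. Next on the path comes H5-C5 at 1.51 Å at the transition state. The forecast of 1.48 Å for H5-C5 was 0.03 Å too short, which counts as a hit.

On the other side of the ring, the optimised structures have C8-H8 at 1.12 Å at the reactant end of the path and then C8-H8 at 1.51 Å at the transition state. As to the second carbon-hydrogen distance, the forecast of 1.46 Å for C8-H8 was 0.05 Å too short, which counts as a hit. H5-C5 at the transition state, 1.51 Å, and C8-H8, 1.51 Å, are about the same. The new bond between the hydrogens comes in as H5-H8 at 1.10 Å at the transition state and ends as H5-H8 at 0.76 Å at the product end of the path.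

A note on conventions for everything from here: charges are IAO charges and bond orders are Wiberg bond orders in the IAO basis, at B3LYP-D3(BJ)/def2-SVP. The saddle point holds an H5-C5 bond order of 0.47 at the transition state and a C8-H8 bond order of 0.47, beside an H5-H8 bond order of 0.41. Inside the ring, the same structure has a C5-C7 bond order of 1.19 and a C4-C8 bond order of 1.18, with a C7-C4 bond order of 1.58 between them.

Worth writing down for the two departing hydrogens: the reactant has H5 with a charge of 0.10 e at the reactant end of the path and H8 with a charge of 0.09 e. The saddle point has H5 with a charge of -0.02 e at the transition state and H8 with a charge of -0.03 e.

Next, how far each bond has travelled. H5-C5 stands at 49% of its change in bond order, and C8-H8 stands at 49% of its change in bond order. For the new bond, H5-H8 stands at 41% of its change in bond order. At the transition state, C8-H8 and H5-C5 are about equally far along. The three forming and breaking bonds have made 46% of their change in bond order on average at the transition state. The calculation adds a synchronicity of 0.94 at the transition state. The path has a single stage. On where the saddle point stands along the reaction, the blind forecast that the transition state would be central holds: this is a central transition state.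

Energies come last in these notes. Unless something else is named, an energy here is an electronic energy at ωB97M-V/def2-TZVP on geometries from B3LYP-D3(BJ)/def2-SVP in the gas phase, and a barrier is counted from the minimum at the reactant end of the path. For the step as a whole, the calculation gives a reaction energy of 8.3 kcal/mol in electronic energy between the minima at the two ends of the path at ωB97M-V/def2-TZVP//B3LYP-D3(BJ)/def2-SVP in the gas phase. The climb comes out as a barrier in electronic energy above the minimum at the reactant end of the path at ωB97M-V/def2-TZVP//B3LYP-D3(BJ)/def2-SVP in the gas phase that comes to 50.2 kcal/mol. The blind forecast of 42.0 kcal/mol for the barrier in electronic energy above the minimum at the reactant end of the path at ωB97M-V/def2-TZVP//B3LYP-D3(BJ)/def2-SVP in the gas phase was 8.2 kcal/mol too low.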